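Start with the groups in `COC(=O)C[N+:5](=[CH2:4])[O-:2].CC[C:3](C)=[CH2:7]>>CC[C@:3]1(C)[CH2:4][N:5](CC(=O)OC)[O:2][CH2:7]1`. N5 carries O2, the methylene end C4 and a side chain that runs through one methylene to the ester group. The alkene has a bare methylene end, C7, and its other carbon, C3, bears a methyl and an ethyl group. The step drawn here, read from left to right, is a 1,3-dipolar cycloaddition of a nitrone to an alkene.

Which bonds change? C4-C3 forms and O2-C7 forms, while C4-N5 and C3-C7 each drop to a single bond. The product `CC[C@@:3]1(C)[CH2:7][O:2][N:5](CC(=O)OC)[CH2:4]1` has a five-membered ring made of C3, C4, N5, O2 and C7, and C3 keeps its methyl and ethyl groups as a ring carbon.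

The saddle point of this step was optimised at B3LYP-D3(BJ)/def2-SVP, and there the reacting atoms form a ring of five atoms in an endo arrangement. The minima on both sides come from that level too. The two other levels are single points on these geometries. How high is the barrier at each level? What is the reaction energy at each? How far do the barriers at the single points lie from the barrier at the geometry's own level?

Unless the sentence names something else, read every energy as electronic energy at B3LYP-D3(BJ)/def2-SVP in the gas phase and every barrier as measured from the separated molecules.

At the geometry's own level, the step has to pass a 10.1 kcal/mol barrier in electronic energy above the separated molecules at B3LYP-D3(BJ)/def2-SVP in the gas phase. The first single point assigns the saddle point a 12.4 kcal/mol barrier in electronic energy above the separated molecules at M06-2X/6-31G(d)//B3LYP-D3(BJ)/def2-SVP in the gas phase. The second single point assigns it a 14.8 kcal/mol barrier in electronic energy above the separated molecules at PBE0-D3(BJ)/def2-TZVP//B3LYP-D3(BJ)/def2-SVP in the gas phase.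

Now the whole step, product against starting molecules. The geometry's own level returns a -32.0 kcal/mol reaction energy in electronic energy between the separate, relaxed molecules of the two sides at B3LYP-D3(BJ)/def2-SVP in the gas phase. The first single point has a -42.2 kcal/mol reaction energy in electronic energy between the separate, relaxed molecules of the two sides at M06-2X/6-31G(d)//B3LYP-D3(BJ)/def2-SVP in the gas phase. The second single point has a -32.8 kcal/mol reaction energy in electronic energy between the separate, relaxed molecules of the two sides at PBE0-D3(BJ)/def2-TZVP//B3LYP-D3(BJ)/def2-SVP in the gas phase.

What separates each single-point barrier from the barrier at the geometry's own level? For the first single point, in electronic energy in the gas phase, the change from B3LYP-D3(BJ)/def2-SVP to M06-2X/6-31G(d)//B3LYP-D3(BJ)/def2-SVP raises the barrier, counted from the separated molecules, by 2.3 kcal/mol. For the second, in electronic energy in the gas phase, the change from B3LYP-D3(BJ)/def2-SVP to PBE0-D3(BJ)/def2-TZVP//B3LYP-D3(BJ)/def2-SVP raises the barrier, counted from the separated molecules, by 4.7 kcal/mol.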